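The forecaster in this case could see the drawn structures and which bonds change; it could see no number from any calculation. The step is drawn as `CS[C:6](=[S:1])[O:3][C@H:5](C)[CH2:9]CC(=O)C(F)(F)F>>CS[C:6]([SH:1])=[O:3].C/[CH:5]=[CH:9]/CC(=O)C(F)(F)F`. The step drawn here, read from left to right, is a Chugaev elimination.

On the left, S1 is double-bonded to C6, which also bears the methylthio group and O3. O3 links to C5, and C5 carries a methyl group and joins C9. C9 carries H9 and a methylene group that leads to the carbonyl of the trifluoromethyl ketone. One bond forms and two break: H9-S1 forms, while H9-C9 and C5-O3 break. Across the same atoms, C9-C5 rises to a double bond, O3-C6 rises to a double bond and C6-S1 drops to a single bond.

The forecaster pictured S1 reaching across to H9 in a cyclic transition state. It thought the electron pair of the oxygen would slide in to build the new carbonyl. The forecaster reasoned that no charges would have to be separated and that the barrier would be set by the bond breaking paid for before the alkene and the carbonyl gave their energy back. The forecaster expected the methyl group on C5 to make cleavage of C5-O3 somewhat easier than in a primary case. It expected the trifluoromethyl ketone to lower the barrier by a modest amount through induction. It expected no special stabilization of the product, since the new alkene would lie out of conjugation with the ketone. The forecaster concluded that these points should yield one figure for the barrier. For the geometry the forecaster assumed that H9 would be about equally shared between C9 and S1. It expected H9-C9 to be stretched but unbroken and H9-S1 to be formed to a comparable degree. The forecaster concluded that the transition state would be central, and it inferred a length for each of the two bonds to H9.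

For the energies that come next, unless something else is named, barriers are counted from the reactant at its lowest located minimum and given in electronic energy, in the gas phase, at ωB97M-V/def2-TZVP//B3LYP-D3(BJ)/def2-SVP. The calculation sets the balance of the step at a reaction energy of 13.8 kcal/mol in electronic energy between the separate, relaxed molecules of the two sides at ωB97M-V/def2-TZVP//B3LYP-D3(BJ)/def2-SVP in the gas phase. The climb to the transition state comes out as a 39.5 kcal/mol barrier in electronic energy above the reactant at its lowest located minimum at ωB97M-V/def2-TZVP//B3LYP-D3(BJ)/def2-SVP in the gas phase. The blind forecast of 37.0 kcal/mol for the barrier in electronic energy above the reactant at its lowest located minimum at ωB97M-V/def2-TZVP//B3LYP-D3(BJ)/def2-SVP in the gas phase lies 2.5 kcal/mol under the calculated value.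

At the transition state the reacting atoms form a ring of six atoms. The new bond to sulfur ends at H9-S1 at 1.36 Å at the product end of the path, and the optimised structure of the transition state has H9-S1 at 1.83 Å at the transition state. The forecast of 1.62 Å for H9-S1 is 0.21 Å shorter than the calculated value. The carbon side of the transfer begins with H9-C9 at 1.10 Å at the reactant end of the path and the transition state carries H9-C9 at 1.23 Å at the transition state. The forecast of 1.40 Å for H9-C9 is 0.17 Å longer than the calculated value. The link between carbon and oxygen opens with C5-O3 at 1.46 Å at the reactant end of the path, and the transition state has C5-O3 at 2.17 Å at the transition state.

Bond orders describe the same structure in another way, and charges are IAO charges and bond orders are Wiberg bond orders in the IAO basis, at B3LYP-D3(BJ)/def2-SVP. The three bonds drawn as forming or breaking carry a bond order of 0.31 for H9-S1 at the transition state, a bond order of 0.59 for H9-C9 and a bond order of 0.24 for C5-O3. H9 is thus bound more to C9, and less to S1, than in the forecaster's guess of about equal sharing. The bond order of H9-C9 at the transition state, 0.59, is larger than that of C5-O3, 0.24. The remaining three links of the ring carry a bond order of 1.30 for C9-C5 at the transition state, a bond order of 1.55 for O3-C6 and a bond order of 1.28 for C6-S1.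

How far each bond has come is the next matter, and the transfer of H9 is the place to begin. H9-S1 has made 32% of its change in bond order, and H9-C9 has made 37% of its change in bond order. Along the path H9-C9 and H9-S1 change together. Turning to the carbon-oxygen bond, C5-O3 has made 73% of its change in bond order at the transition state. C5-O3 is further along than H9-S1 at the transition state, and C5-O3 is further along than H9-C9 at the transition state. The path has a single stage. On average the three forming and breaking bonds stand at 47% of their change in bond order at the transition state. The blind forecast that the transition state would be central holds: this is a central transition state.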